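`CC(C)(C)[N:9]=[N+:6]=[N-:8].COC[CH:4]=[CH2:2]>>COC[C@H:4]1[N:8]=[N:6][N:9](C(C)(C)C)[CH2:2]1`

`N#Cc1ccc([N:9]=[N+:6]=[N-:8])cc1.COC[CH:4]=[CH2:2]>>COC[C@@H:4]1[N:8]=[N:6][N:9](c2ccc(C#N)cc2)[CH2:2]1`

Read from left to right, both reactions drawn here are of one class: each is a 1,3-dipolar cycloaddition of an azide to an alkene.

In the tert-butyl member and the 4-cyanophenyl member alike, the alkene is allyl methyl ether, and the reacting unit of the other partner is an organic azide, a chain of three nitrogen atoms. In the alkene, C2 is the terminal methylene carbon and C4 is the internal carbon, doubly bonded to C2 and carrying a methoxymethyl group. In the azide, N9 is the nitrogen that bears the substituent, N6 is the middle nitrogen with a formal positive charge, and N8 is the terminal nitrogen with a formal negative charge. Two bonds form in each reaction: N9-C2 and N8-C4. The drawn structures show no bond that breaks outright. C2-C4 drops to a single bond, N9-N6 drops to a single bond, and N6-N8 is drawn double on both sides of the arrow. The one group that is changed is the substituent on N9, an atom that gains a bond. In the tert-butyl member, N9 is bonded to a quaternary carbon carrying three methyl groups. In the 4-cyanophenyl member, N9 is bonded to a benzene ring with a cyano group at the para position. Each product is a five-membered ring, a triazoline, with the atoms N9, N6, N8, C4 and C2 in sequence; the ring keeps the substituent on N9 and the methoxymethyl group on C4, which is a stereocentre.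

Two barriers that lie 1.0 kcal/mol or less apart count as too close to call; each structure is the one optimised in the gas phase, and the solvent model is laid on it by a single point; every barrier below is an electronic energy at B3LYP-D3(BJ)/def2-SVP; both members' barriers are counted from the separated molecules. In the gas phase the barrier is 14.3 kcal/mol for the tert-butyl member and 11.2 kcal/mol for the 4-cyanophenyl member; the 4-cyanophenyl member's is the lower by 3.1 kcal/mol. The tert-butyl member's barrier stands at 14.9 kcal/mol and the 4-cyanophenyl member's at 12.3 kcal/mol in a conductor-like polarizable continuum model of toluene; between the two lies a gap of 2.6 kcal/mol, the 4-cyanophenyl member being the lower. The change from the gas phase to the conductor-like model of toluene moves the tert-butyl member's barrier by +0.6 kcal/mol and the 4-cyanophenyl member's by +1.1 kcal/mol; taken as the 4-cyanophenyl member's barrier less the tert-butyl member's, the gap is -3.1 kcal/mol in the gas phase and -2.6 kcal/mol in the conductor-like model of toluene, a move of 0.5 kcal/mol. For the 490 pairs counted in this class, which 505 reactions make up, the same change of medium moves a barrier by 0.8 kcal/mol in the median and a pair's gap by 0.3 kcal/mol, sizes without sign; eight of ten gaps move by 0.6 kcal/mol or less; 278 of the pairs have a gap that is called in the gas phase: in the conductor-like model of toluene the order is kept in 253 of these, turned round in none and too close to call in 25; this pair is one of those counted. If a further pair of this class is in question, the gap in the gas phase stands for the gap in the conductor-like model of toluene, give or take 0.6 kcal/mol in eight cases of ten; a single barrier is another matter: its median move, 0.8 kcal/mol, is at least twice the gap's, 0.3 kcal/mol; how true the continuum model is lies outside these numbers. The gap of this pair moves by 0.5 kcal/mol, which lies within the 0.6 kcal/mol of eight in ten; the pair's order holds: the 4-cyanophenyl member has the lower barrier in the gas phase and in the conductor-like model of toluene.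

How often such an estimate holds was counted on some computed cases of the class; for further cases it may hold less often.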